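Let us put the two structures side by side, `C[c:6]1[c:4](O)[n:8][nH][c:9]1C` on the left and `C[C:6]1=[C:4](O)[N:8]2N[C:9]21C` on the right, and read off what happens to the bonds. One new bond is drawn: C9-N8 forms. C9 and N8 both sit next to the nitrogen that carries a hydrogen, so the closure makes a three-membered ring out of those atoms, fused onto what is left of the old five-membered ring. In the product drawing the double bond lies between C4 and C6, while C9 has four single bonds and N8 has three. Nothing is drawn as breaking. Which other reactions change the same bonds, and what can they tell us before we look at this one by itself?

The members of the class share this much: C9-N8 forms, and C9-C6 and C4-C6 and C4-N8 change their bond order, from one reactant molecule, in the RGD1 data set, computed anew at B3LYP-D3(BJ)/def2-SVP. Nothing else is shared by rule. The numbers of the class are counted over the 43 reactions of this class from the RGD1 data set that we have computed anew, each with a path of our own that joins its two ends.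

We start with geometry, because a length is easier to picture than an energy. How close do C9 and N8 come at the top of the path in these relatives? The collected saddle points show a median C9-N8 length of 1.88 Å at the transition states of the class, and toward the tight end of the spread we find a 10th-percentile C9-N8 length of 1.82 Å. What does that give for our molecule if we keep it out of the count? Here the class card's estimate of 1.88 Å for C9-N8 at the transition state, made without this reaction, came out exactly right. Its own optimised saddle point has C9-N8 at 1.88 Å at the transition state, with the reacting atoms C9 and N8 in a ring of three atoms with the bridging nitrogen. As for where along the path this point lies, the saddle point is early.

Now the energies, and we fix our convention on the board once: the level is ωB97M-V/def2-TZVP//B3LYP-D3(BJ)/def2-SVP in the gas phase and the energies are given in electronic energy, unless something else is named; a barrier is counted from the minimum at the reactant end of the path. How high is the climb for relatives of this kind? Our anchor is a median barrier of the class of 95.5 kcal/mol in electronic energy above the minimum at the reactant end of the path. At the gentle end of the distribution stands a 10th-percentile barrier of the class of 81.3 kcal/mol. And where do these closures end up once they are over the top? The products give a median reaction energy of the class of 72.7 kcal/mol in electronic energy.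

What then for our own case, still untouched? Here the class card's estimate of 95.4 kcal/mol for the barrier in electronic energy above the minimum at the reactant end of the path at ωB97M-V/def2-TZVP//B3LYP-D3(BJ)/def2-SVP in the gas phase, made without this reaction, came out 1.2 kcal/mol too low. How much trust does such a number deserve when it is tested across the collection? That test yields a mean absolute error of 6.6 kcal/mol for the card's own estimate of the barrier in electronic energy (the median of the other members), each member left out in turn, and for 23% of the members the left-out estimate lies within two kcal/mol of the calculated barrier.

Finally we write down what the calculation on this molecule itself delivers. For the climb it finds a 96.6 kcal/mol barrier in electronic energy above the minimum at the reactant end of the path at ωB97M-V/def2-TZVP//B3LYP-D3(BJ)/def2-SVP in the gas phase. On the far side of that saddle point, the bicyclic product comes with a reaction energy of 74.5 kcal/mol in electronic energy between the minima at the two ends of the path at ωB97M-V/def2-TZVP//B3LYP-D3(BJ)/def2-SVP in the gas phase.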